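What could the forecaster see, and what could it not? It could see the structures and the bonds that change, and it could see no number from the calculation. You start in the same place, so here is the reaction as drawn: `CC[C@:9]12[N:2]=[N:8][C@H:5]([N:10]=[N:3]1)[C:6](C)=[CH:7]2>>CC[c:9]1[n:2][n:8][cH:5][c:6](C)[cH:7]1.[N:10]#[N:3]`.

Read the left side with care. C9 and C5 are the two bridgeheads, and three bridges of two atoms each join them: N2 and N8, N3 and N10, C7 and C6. C9 carries the ethyl group, C5 carries a hydrogen, and C6 carries the methyl group. Which bonds must go? C9-N3 and N10-C5 break. The bridge of N3 and N10 leaves as `N#N`, and the six-membered ring of C9, N2, N8, C5, C6 and C7 remains as `CCc1cc(C)cnn1`.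

As drawn, from left to right, this step is a retro-Diels-Alder loss of dinitrogen from the bicyclic adduct of an azine and an alkyne.

Now think along with the forecaster. It reasoned that the step would spend two carbon-nitrogen single bonds and would gain a very stable triple bond and a new flat ring. The forecaster judged that this driving force would be enormous. The forecaster reasoned that a step with such a driving force should have a transition state that resembles the reactant. It expected the triple bond and the flat ring to develop only past the saddle point. The forecaster concluded that the transition state should be early. It expected both breaking bonds to be stretched only in part at that point. It expected the barrier to be low as well.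

Now you open the calculation. Is there a real saddle point on this path? The optimised structure has a single imaginary frequency of 399i cm-1, and the path has a single stage.

Which length do you want to see? Take the bond at the ethyl-bearing bridgehead. The two ends of the climb to the saddle show C9-N3 at 1.53 Å at the reactant end of the path and C9-N3 at 1.69 Å at the transition state. The forecast of 2.05 Å for C9-N3 was 0.36 Å too long.

And the bond at the bridgehead with the hydrogen? Here the structures show N10-C5 at 1.52 Å at the reactant end of the path and N10-C5 at 1.67 Å at the transition state. The forecast of 1.97 Å for N10-C5 was 0.30 Å too long.

What does the motion across the saddle look like? Of the stretching of the two breaking bonds in the imaginary mode, C9-N3 makes up 47%. Its partner completes the picture: of the stretching of the two breaking bonds in the imaginary mode, N10-C5 makes up 53%.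

Lengths alone give you no scale for how much of a bond has gone, and for that you need a second measure. Here bond orders are Wiberg bond orders in the IAO basis and charges are IAO charges, at B3LYP-D3(BJ)/def2-SVP. The bond order of C9-N3 at the transition state, 0.70, and that of N10-C5, 0.73, are about the same.

What about the atoms that stay in the ring? Along the carbon frame the saddle point has a C9-C7 bond order of 1.08 at the transition state, a C7-C6 bond order of 1.71 and a C5-C6 bond order of 1.06. Around the nitrogens of the ring it has a C9-N2 bond order of 1.02, an N8-N2 bond order of 1.82 and a C5-N8 bond order of 1.04. The departing pair of nitrogens has an N3-N10 bond order of 2.19.

Do the atoms of the breaking bonds carry a different charge at the saddle point? Look at the bridgehead with the ethyl group, where the calculation has a charge of 0.14 e on C9 at the reactant end of the path and a charge of 0.14 e on C9 at the transition state. Its nitrogen partner shows a charge of -0.09 e on N3 at the reactant end of the path and a charge of -0.06 e on N3 at the transition state.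

How far along is the step at the saddle point? C9-N3 stands at 22% of its change in bond order, and N10-C5 stands at 21% of its change in bond order. Along the path C9-N3 and N10-C5 change together, and the structure has a synchronicity of 0.97 at the transition state. The two breaking bonds have made 21% of their change in bond order on average at the transition state. The blind forecast that the transition state would be early holds: this is an early transition state.

That leaves the energies. The setting, unless another is named: enthalpy, ωB97M-V/def2-TZVP//B3LYP-D3(BJ)/def2-SVP, the gas phase, with a barrier measured from the minimum at the reactant end of the path. For the step as drawn, the calculation arrives at a reaction energy of -63.0 kcal/mol between the minima at the two ends of the path, in enthalpy at ωB97M-V/def2-TZVP//B3LYP-D3(BJ)/def2-SVP in the gas phase.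

Does a surrounding medium change the climb? The barrier, counted from the reactant at its lowest located minimum, moves by 0.3 kcal/mol on the way from the gas phase into the SMD (solvation model based on density) continuum model of acetonitrile, at B3LYP-D3(BJ)/def2-SVP, in electronic energy: the two values count as about the same. The barrier, counted from the reactant at its lowest located minimum, moves by 0.3 kcal/mol on the way from the gas phase into the SMD (solvation model based on density) continuum model of toluene, at B3LYP-D3(BJ)/def2-SVP, in electronic energy: the two values count as about the same.

So how high is the barrier itself? One set of structures, the saddle point and the minima on both sides as optimised at B3LYP-D3(BJ)/def2-SVP, gives a barrier in enthalpy above the minimum at the reactant end of the path in the gas phase of 0.2 kcal/mol at B3LYP-D3(BJ)/def2-SVP, 0.0 kcal/mol at B3LYP/6-31G(d), 1.0 kcal/mol at M06-2X/6-31G(d), 1.2 kcal/mol at ωB97X-D/def2-TZVP and 1.1 kcal/mol at ωB97M-V/def2-TZVP. The blind forecast of 13.0 kcal/mol for the barrier in enthalpy above the minimum at the reactant end of the path at ωB97M-V/def2-TZVP//B3LYP-D3(BJ)/def2-SVP in the gas phase was 11.9 kcal/mol too high.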